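What has to be known before anything else is what is drawn: `C/[CH:1]=[CH:5]/[CH:8]=[CH:9]/C.CN(C)C(=O)[C:7]#[CH:2]>>CN(C)C(=O)[C:7]1=[CH:2][C@@H:1](C)[CH:5]=[CH:8][C@H:9]1C`. At a glance the forecaster reasoned that the methyl groups on C1 and C9 would push electron density into the diene. It reasoned too that the dimethylamide group on C7 would pull density out of the triple bond. How high should the climb then be? The forecaster thought that an amide would be a gentler acceptor than an ester or a ketone, because the nitrogen lone pair would feed back into the carbonyl. The forecaster judged that a triple bond would be a somewhat less willing partner than a comparable double bond. From these points the forecaster inferred a figure for the barrier. What, then, of the two forming bonds? The forecaster reasoned that any difference between them would come from the alkyne, since the diene would bring no bias of its own. It thought that C7 would hold the negative polarization of bond formation and that C2 would be the more electrophilic site. C1-C2 should then be the shorter of the two, and C9-C7 should be the longer. Both should still be stretched against a finished single bond, while the ring should already be taking shape. The forecaster concluded that the transition state would be central.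

The step drawn here, read from left to right, is a Diels-Alder reaction with an alkyne as the dienophile.

Turning an acyl group about its bond to the alkyne carbon can give more than one saddle point, and only one of them is given here, so its barrier is not shown to be the lowest; a check of eight reactions of amide, aldehyde, trifluoromethyl ketone and diester alkynes (b3lyp-d3bj with def2-svp, up to five starts each) found two to four, the two lowest about the same in height on six, close on two.

Partner A is `C/[CH:1]=[CH:5]/[CH:8]=[CH:9]/C`, which bears C1, C5, C8 and C9, and partner B is `[CH:2]#[C:7]C(=O)N(C)C`, which bears C2 and C7.

What does the drawing itself settle, ahead of any number? C1-C2 and C9-C7 are the two new bonds, and they close a six-membered ring. C5-C8 rises to a double bond, and C1-C5 and C8-C9 each drop to a single bond. The triple bond C2-C7 is drawn as a double bond in the ring of the product. C1 and C9 each keep a methyl group, C7 keeps the dimethylamide group and C2 keeps its hydrogen. Everything else has to come from the calculation.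

Which energy is meant, and counted from where? Unless the sentence names something else, read every energy as electronic energy at ωB97M-V/def2-TZVP on geometries from B3LYP-D3(BJ)/def2-SVP in the gas phase and every barrier as measured from the separated molecules. What does the whole step release? The calculation arrives at a -62.1 kcal/mol reaction energy in electronic energy between the separate, relaxed molecules of the two sides at ωB97M-V/def2-TZVP//B3LYP-D3(BJ)/def2-SVP in the gas phase. That figure concerns the two ends of the path and leaves the climb between them open. Which pair of frontier orbitals lies closer? The gap from the HOMO of partner A to the LUMO of partner B at B3LYP-D3(BJ)/def2-SVP, 5.0 eV, is smaller than the gap from the HOMO of partner B to the LUMO of partner A at B3LYP-D3(BJ)/def2-SVP, 6.2 eV. What does it cost to reshape the two molecules for the saddle point, and what comes back from their contact? The 16.7 kcal/mol of electronic energy to distort partner A, the 11.5 kcal/mol of electronic energy to distort partner B and the electronic interaction energy of -17.2 kcal/mol between them add up to the barrier of 11.0 kcal/mol in electronic energy above the separated molecules at B3LYP-D3(BJ)/def2-SVP in the gas phase. One height remains to be brought. The calculation then gives a 17.3 kcal/mol barrier in electronic energy above the separated molecules at ωB97M-V/def2-TZVP//B3LYP-D3(BJ)/def2-SVP in the gas phase. The blind forecast of 22.0 kcal/mol for the barrier in electronic energy above the separated molecules at ωB97M-V/def2-TZVP//B3LYP-D3(BJ)/def2-SVP in the gas phase came out 4.7 kcal/mol too high.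

A height leaves the geometry open. Where do the two forming bonds stand at the saddle point? The optimised structure has C1-C2 measuring 2.11 Å at the transition state. The forecast of 2.20 Å for C1-C2 came out 0.09 Å too long, which counts as a hit. And on the amide side? There the structure has C9-C7 measuring 2.49 Å. The forecast of 2.32 Å for C9-C7 came out 0.17 Å too short. For scale, the product has C1-C2 measuring 1.50 Å at the product end of the path and C9-C7 measuring 1.51 Å.

How far have the bonds come? That question needs a measure of bonding. Bond orders are Wiberg bond orders in the IAO basis and charges are IAO charges, at B3LYP-D3(BJ)/def2-SVP. The new bonds stand at a bond order of 0.38 for C1-C2 at the transition state and a bond order of 0.22 for C9-C7. The carbon chain of the diene carries a bond order of 1.35 for C5-C8, a bond order of 1.46 for C1-C5 and a bond order of 1.56 for C8-C9. The alkyne bond shows a bond order of 2.45 for C2-C7. Between the two forming bonds the calculation reports a synchronicity of 0.73 at the transition state. C1-C2 has covered 38% of the way to its product bond order at the transition state, and C9-C7 has covered 22% of the way to its product bond order. The two forming bonds have made 30% of their change in bond order on average. The blind forecast that the transition state would be central does not hold: the transition state is early.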